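As drawn, a methylene carbon stands next to the isocyanide nitrogen on the left of `COC(=O)OC[CH2:4][N+:3]#[C-:1]>>COC(=O)OC[CH2:4][C:1]#[N:3]`. As drawn, from left to right, this step is a rearrangement of an isocyanide to a nitrile.

What is each molecule? The reactant is a methyl carbonate whose other single-bonded oxygen carries a two-carbon chain, and that chain ends in the isocyanide group. The product is an isomer of it, with the chain ending in the nitrile group.

What sits at the reacting atoms? C4 is the methylene carbon at the end of the chain and keeps its two hydrogens; a second methylene lies between it and the carbonate oxygen. On the reactant side, N3 carries a formal positive charge and C1, the terminal atom, a formal negative charge. On the product side, neither atom carries a formal charge, and N3 is the terminal atom.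

Which bonds change? The C4-C1 bond forms, new on the product side. The C4-N3 bond breaks, and the product has none.

Geometries, harmonic frequencies and energies are all computed at B3LYP-D3(BJ)/def2-SVP in the gas phase; each reaction energy is the difference between the reactant and the product, each at its lowest located minimum: what the product side has, less what the reactant side has; the class is one in which one molecule becomes another; free energies are for ideal gases at 298.15 K, each species at 1 atm. This step's reaction energy is -20.4 kcal/mol in electronic energy and -20.1 kcal/mol in free energy: a correction of +0.3 kcal/mol. The number of molecules stays the same, so translation and nearly all rotation carry over: the entropy term alone comes to +0.3 kcal/mol. Taking every class together, over 14,077 computed steps in which one molecule becomes another, none larger than 26 non-hydrogen atoms, the middle one of the corrections is 0.0 kcal/mol; four in five stay between -1.7 kcal/mol and +2.8 kcal/mol; so a step of no known class is estimated by its electronic reaction energy unchanged, with 2.8 kcal/mol as the margin. Among 192 counted steps of this class the median correction is +0.4 kcal/mol; +0.1 kcal/mol to +0.5 kcal/mol holds four in five; this step lies inside that range. The finer rule puts the reaction energy in free energy of a further step of the class at its electronic reaction energy plus 0.4 kcal/mol, margin 0.3 kcal/mol, as far as that range reaches from the median; what the margin covers is the correction's spread, not the error of a reaction energy. Worked on this step, the rule by the count of molecules keeps -20.4 kcal/mol; computed: -20.1 kcal/mol; 0.3 kcal/mol apart, inside the count's margin of 2.8 kcal/mol. With the class known, -20.4 kcal/mol plus 0.4 kcal/mol comes to -20.0 kcal/mol, which leaves 0.1 kcal/mol to the computed -20.1 kcal/mol, inside the class's margin of 0.3 kcal/mol; on this step the class's rule is the closer of the two.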